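How high is the barrier of the step `O=[N+]([O-])/[CH:4]=[CH:9]/[CH:6]=[CH2:1].COC(=O)C[CH:5]=[O:8]>>COC(=O)C[C@@H:5]1[CH2:1][CH:6]=[CH:9][C@@H:4]([N+](=O)[O-])[O:8]1` at each of three levels of theory, when the energies at all three are taken on the same optimised structures?

The ring in which the bonds change holds six atoms at the saddle point, namely C1, C6, C9, C4, O8 and C5, and the shape of the transition state is exo. C1 is the methylene end of the diene, and C4 is the carbon at the other end, which bears the nitro group. C5 and O8 are the carbon and oxygen of the aldehyde group, and C5 also bears the side chain with the ester group. The product joins C1 to C5 and C4 to O8, so C1-C5 and C4-O8 are the two new bonds. C6-C9 rises to a double bond, C1-C6 and C9-C4 each drop to a single bond, and C5-O8 drops to a single bond. As drawn, from left to right, this step is a hetero-Diels-Alder reaction of a diene with a heterodienophile.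

The saddle point and the minima on both sides were optimised at B3LYP-D3(BJ)/def2-SVP, and every other level is a single point on those geometries. What does a single point at B3LYP-D3(BJ)/6-31G(d) do to the barrier? What does one at M06-2X/6-311+G(d,p) do? And what height does each level give?

What follows is electronic energy at B3LYP-D3(BJ)/def2-SVP in the gas phase, with each barrier counted from the separated molecules, wherever nothing else is named. Start with the level that differs in its basis set alone: from B3LYP-D3(BJ)/def2-SVP to B3LYP-D3(BJ)/6-31G(d)//B3LYP-D3(BJ)/def2-SVP the barrier, counted from the separated molecules, moves by 0.1 kcal/mol: the two values count as about the same; both barriers are in electronic energy in the gas phase. The remaining level differs in both of its parts: from B3LYP-D3(BJ)/def2-SVP to M06-2X/6-311+G(d,p)//B3LYP-D3(BJ)/def2-SVP the barrier, counted from the separated molecules, rises by 6.1 kcal/mol; both barriers are in electronic energy in the gas phase.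

Now for the heights themselves, in the same order. The step starts with a barrier of 17.7 kcal/mol above the separated molecules, in electronic energy at B3LYP-D3(BJ)/def2-SVP in the gas phase. The first single point gives a barrier of 17.8 kcal/mol above the separated molecules, in electronic energy at B3LYP-D3(BJ)/6-31G(d)//B3LYP-D3(BJ)/def2-SVP in the gas phase. The second single point gives a barrier of 23.8 kcal/mol above the separated molecules, in electronic energy at M06-2X/6-311+G(d,p)//B3LYP-D3(BJ)/def2-SVP in the gas phase.

The two ends of the path remain. The step comes out with a -32.8 kcal/mol reaction energy between the separate, relaxed molecules of the two sides, in electronic energy at B3LYP-D3(BJ)/def2-SVP in the gas phase. The first single point gives a -31.7 kcal/mol reaction energy between the separate, relaxed molecules of the two sides, in electronic energy at B3LYP-D3(BJ)/6-31G(d)//B3LYP-D3(BJ)/def2-SVP in the gas phase. The second single point gives a -35.1 kcal/mol reaction energy between the separate, relaxed molecules of the two sides, in electronic energy at M06-2X/6-311+G(d,p)//B3LYP-D3(BJ)/def2-SVP in the gas phase.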